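`COC(=O)[C:5]1=[CH:1][CH:2]=[CH:8][CH2:6][S:4](=O)(=O)[CH2:9]1`

Note to self: the sulfonyl group, S4, sits in the ring between two methylene carbons, C6 and C9, and the methyl ester sits on C5, the ring carbon bonded to C9: `COC(=O)[C:5]1=[CH:1][CH:2]=[CH:8][CH2:6][S:4](=O)(=O)[CH2:9]1>>COC(=O)[C:5](/[CH:1]=[CH:2]\[CH:8]=[CH2:6])=[CH2:9].O=[S:4]=O`. The step drawn here, read from left to right, is a cheletropic loss of sulfur dioxide from a 2,7-dihydrothiepine 1,1-dioxide to a hexa-1,3,5-triene whose middle double bond is cis along the chain. The reactant's seven-membered ring holds six carbons and one sulfur, in the order C5, C1, C2, C8, C6, S4, C9. C6 is bonded to C8, an alkene carbon with one hydrogen; C9 is bonded to C5, an alkene carbon with the ester and no hydrogen. Two bonds break: C6-S4 and C9-S4. S4 leaves with its two oxygens as sulfur dioxide. The other product is an open chain of six carbons, C9, C5, C1, C2, C8, C6, with a methylene end at C6 and another at C9. C6-C8 rises to a double bond, C2-C1 rises to a double bond, and C5-C9 rises to a double bond. C8-C2 drops to a single bond, and C1-C5 drops to a single bond. C5 and C8 lie on the same side of C2-C1 in the chain as drawn. Every structure stays as optimised in the gas phase; a solvent model changes the energy alone; all barriers rest on electronic energies from B3LYP-D3(BJ)/def2-SVP; as its zero a barrier has the reactant at its lowest located minimum. For this step the calculation gives a barrier of 21.0 kcal/mol in the gas phase and of 22.0 kcal/mol in a conductor-like polarizable continuum model of toluene, a shift of +1.0 kcal/mol with the change of medium. Among the steps counted for the class, 137 in all, the barrier shifts by a median of +0.6 kcal/mol, in eight of ten steps by +0.1 kcal/mol to +0.8 kcal/mol; this step is one of the counted; it lies above that span. Where a further step of this class comes in, its barrier in the gas phase plus 0.6 kcal/mol stands for the one in the conductor-like model of toluene, plus or minus 0.5 kcal/mol (so far does the span reach from its median); that margin is on the change of medium alone; with 0.5 kcal/mol of margin on 0.6 kcal/mol, eight cases of ten share the sign of the shift, while its size runs from +0.1 kcal/mol to +0.8 kcal/mol. Taking this step as the case, 21.0 kcal/mol plus 0.6 kcal/mol is 21.6 kcal/mol; the barrier computed in the conductor-like model of toluene is 22.0 kcal/mol; the gap, 0.4 kcal/mol, lies inside the margin; with nothing added the gap would be 1.0 kcal/mol; a step past the span's end nearer the median may still be inside the margin, which goes by the longer side. B3LYP-D3(BJ)/def2-SVP puts this step's gas-phase barrier too low: on the same geometries ωB97M-V/def2-TZVP gives 37.7 kcal/mol.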